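In the diene `Br/[CH:9]=[CH:8]/[CH:6]=[CH2:2]` a bromine atom sits on the terminal carbon C9, while the other terminus, C2, is a plain methylene end. In `C=CC(=O)[CH:7]=[CH2:1]` the reacting double bond C7-C1 carries the ketone carbonyl on C7, and a second vinyl group stands on the far side of that carbonyl. C2-C7 forms and C9-C1 forms, which closes the six-membered ring of `C=CC(=O)[C@@H:7]1[CH2:2][CH:6]=[CH:8][C@H:9](Br)[CH2:1]1`. C6-C8 rises to a double bond. C2-C6 drops to a single bond. C8-C9 drops to a single bond. C7-C1 drops to a single bond. The reacting atoms make a ring of six at the endo saddle point.

The forecaster reasoned that a trade of two pi bonds for two sigma bonds should release much energy. It reasoned that bromine would give up some bond strength on passing from a vinylic to a saturated carbon, so the release should be somewhat smaller than for an unsubstituted diene. The forecaster thought that the conjugated ketone would make the double bond a reactive partner. It expected the bromine to dampen the diene, and it judged the pairing of the termini to be the electronically poorer of the two options, so the barrier should lie somewhat above that of a plain activated case.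

For the energies, what follows is electronic energy at ωB97M-V/def2-TZVP on geometries from B3LYP-D3(BJ)/def2-SVP in the gas phase wherever nothing else is named, with each barrier counted from the separated molecules. The saddle point corresponds to a 15.3 kcal/mol barrier in electronic energy above the separated molecules at ωB97M-V/def2-TZVP//B3LYP-D3(BJ)/def2-SVP in the gas phase. On the height of this climb, the blind forecast of 19.0 kcal/mol for the barrier in electronic energy above the separated molecules at ωB97M-V/def2-TZVP//B3LYP-D3(BJ)/def2-SVP in the gas phase lies 3.7 kcal/mol over the calculated value. The product side is reached with a reaction energy in electronic energy between the separate, relaxed molecules of the two sides at ωB97M-V/def2-TZVP//B3LYP-D3(BJ)/def2-SVP in the gas phase that comes to -48.5 kcal/mol. The blind forecast of -35.0 kcal/mol for the reaction energy in electronic energy between the separate, relaxed molecules of the two sides at ωB97M-V/def2-TZVP//B3LYP-D3(BJ)/def2-SVP in the gas phase lies 13.5 kcal/mol over the calculated value.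

The same saddle point can be quoted in other kinds of energy. With the vibrational ground state included, going from electronic energy to electronic energy with zero-point energy at B3LYP-D3(BJ)/def2-SVP in the gas phase raises the barrier, counted from the separated molecules, by 1.9 kcal/mol. Next in the series, going from electronic energy to enthalpy at B3LYP-D3(BJ)/def2-SVP in the gas phase moves the barrier, counted from the separated molecules, by 1.0 kcal/mol, which counts as about the same. The free energy of activation is the difference in free energy between the saddle point and the starting molecules, with thermal and entropic terms included at a chosen temperature and standard state. For this quantity the calculation gives a 30.2 kcal/mol barrier in free energy (harmonic, 1 atm) above the separated molecules at ωB97M-V/def2-TZVP//B3LYP-D3(BJ)/def2-SVP in the gas phase. With the other treatment of the low modes one obtains a 30.8 kcal/mol barrier in free energy (low modes after Grimme, 1 atm) above the separated molecules at ωB97M-V/def2-TZVP//B3LYP-D3(BJ)/def2-SVP in the gas phase. A change of the standard state leads to a 28.3 kcal/mol barrier in free energy (harmonic, 1 M) above the separated molecules at ωB97M-V/def2-TZVP//B3LYP-D3(BJ)/def2-SVP in the gas phase. Both changes applied at once yield a 28.9 kcal/mol barrier in free energy (low modes after Grimme, 1 M) above the separated molecules at ωB97M-V/def2-TZVP//B3LYP-D3(BJ)/def2-SVP in the gas phase.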